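`[CH2:7]=[S+:4][O-:6].C/[CH:2]=[CH:1]\c1cccnc1`

Five atoms form the ring in which the bonds change: C1, C2, O6, S4 and C7. The reaction as drawn is `[CH2:7]=[S+:4][O-:6].C/[CH:2]=[CH:1]\c1cccnc1>>C[C@H:2]1[O:6][S:4][CH2:7][C@H:1]1c1cccnc1`. The step drawn here, read from left to right, is a 1,3-dipolar cycloaddition of a sulfine (a thiocarbonyl oxide) to an alkene. In the sulfine `[CH2:7]=[S+:4][O-:6]`, C7 is a methylene carbon doubly bonded to S4; S4 carries the formal positive charge, and O6, bonded to S4, carries the formal negative charge. In the alkene `C/[CH:2]=[CH:1]\c1cccnc1`, C1 and C2 share the double bond; C1 bears the pyridine ring, C2 bears the methyl group, and the two groups stand cis. The drawn product `C[C@H:2]1[O:6][S:4][CH2:7][C@H:1]1c1cccnc1` is a neutral five-membered ring with the sequence C1, C2, O6, S4, C7, in which C1 and C2 are stereocentres.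

Two bonds form, C7-C1 and O6-C2. Each end of the dipole thus finds a partner: the carbon end C7 goes to C1, which carries the pyridine ring, and the oxygen end O6 goes to C2, which carries the methyl group. S4 stands in the middle of the dipole and takes no new bond. C7-S4 drops to a single bond, and C1-C2 drops to a single bond as well. S4-O6 is drawn single in the dipole and single in the ring. The new ring therefore holds the sulfur and oxygen atoms next to each other, and the pyridine ring and the methyl group stand on neighbouring ring carbons. The transition state has the endo shape, with methyl as the reference group on the alkene.

For the energies along the path, unless something else is named, an energy here is an electronic energy at B3LYP-D3(BJ)/def2-SVP in the gas phase, and a barrier is counted from the complex of the two partners. For the bonds, bond orders are Wiberg bond orders in the IAO basis. How far apart do C7 and C1, and O6 and C2, stand on the climb, and at what energy? At 27% of the stretch of the path in which the bonds change the electronic energy at B3LYP-D3(BJ)/def2-SVP in the gas phase is 14.1 kcal/mol above the complex of the two partners, with C7-C1 at 2.43 Å (bond order 0.18), O6-C2 at 2.35 Å (0.16). Where does the transition state lie? The transition state lies at 43% of the stretch of the path in which the bonds change. Judged by how far the bond changes have come, the transition state is early. Along the path the bonds change in one stage. How high does that point stand? The calculation gives a barrier in electronic energy above the complex of the two partners at B3LYP-D3(BJ)/def2-SVP in the gas phase that comes to 16.7 kcal/mol. Beside it stands a barrier in electronic energy above the complex of the two partners at ωB97M-V/def2-TZVP//B3LYP-D3(BJ)/def2-SVP in the gas phase that comes to 24.7 kcal/mol. Past the transition state, what do C7-C1 and O6-C2 look like? At 75% of the stretch of the path in which the bonds change the electronic energy at B3LYP-D3(BJ)/def2-SVP in the gas phase is 0.6 kcal/mol below the complex of the two partners, with C7-C1 at 1.83 Å (bond order 0.82), O6-C2 at 1.88 Å (0.69). The point at 75% of that stretch is not the path's end: its energy stands 34.4 kcal/mol above the minimum at the product end of the path. The step has a -35.0 kcal/mol reaction energy in electronic energy between the minima at the two ends of the path at B3LYP-D3(BJ)/def2-SVP in the gas phase. The def2-SVP basis is too small for the bonds of oxidised sulfur. On the same geometries the more reliable ωB97M-V/def2-TZVP gives this step a reaction energy of -30.0 kcal/mol.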